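`C[Si:8](C)(C)[C@@H:9]1[CH:3]=[CH:6][CH:4]=[C:5]1F`

Si8-C3 forms and Si8-C9 breaks, with the trimethylsilyl group moving from C9 to C3; C9-C5 and C6-C4 rise to double bonds, while C3-C6 and C4-C5 drop to single bonds. The whole change for the fluoro member is `C[Si:8](C)(C)[C@@H:9]1[CH:3]=[CH:6][CH:4]=[C:5]1F>>C[Si:8](C)(C)[C@H:3]1[CH:9]=[C:5](F)[CH:4]=[CH:6]1`, and the nitro member starts from `C[Si:8](C)(C)[C@H:9]1[CH:3]=[CH:6][CH:4]=[C:5]1[N+](=O)[O-]`. The two reactants differ only in the group on C5, fluorine in the one and a nitro group in the other. C5 never carries silicon in the drawn reaction, yet it is directly bonded to C9, the carbon that loses Si8, and it is an end of both C9-C5 and C4-C5, so the varied group stands on an atom whose ring bonds change order and next to an atom that loses a bond. What does the exchange of fluorine for the nitro group do to the barrier? How do the distances from silicon to C9 and C3 compare at the transition state? What charge sits there on the two ring carbons between which the silyl group moves?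

Barriers are counted from the reactant at its lowest located minimum; unless something else is named they are given in electronic energy, in the gas phase, at ωB97M-V/def2-TZVP//B3LYP-D3(BJ)/def2-SVP. Turning to the barrier itself, from the fluoro member to the nitro member the barrier in electronic energy above the reactant at its lowest located minimum at ωB97M-V/def2-TZVP//B3LYP-D3(BJ)/def2-SVP in the gas phase goes down by 3.6 kcal/mol, from 15.0 kcal/mol to 11.4 kcal/mol.

Charges are IAO charges and bond orders are Wiberg bond orders in the IAO basis, at B3LYP-D3(BJ)/def2-SVP. The varied group stands beside C9, and the bond to look at now is the one that C9 gives up, Si8-C9. Si8-C9 at the transition state of the fluoro member, 2.18 Å, is shorter than that bond at the transition state of the nitro member, 2.25 Å. At the transition state of the fluoro member, Si8-C9 and Si8-C3 are about equally far along, and Si8-C3 at the transition state of the fluoro member, 2.21 Å, and Si8-C9, 2.18 Å, are about the same. The nitro member has its own pair of distances: Si8-C3 at the transition state of the nitro member, 2.23 Å, and Si8-C9, 2.25 Å, are about the same. The forming bond Si8-C3 is the next to ask about, and silicon itself with it. Between the members, the two members are about the same in the Si8-C3 distance and the charge on Si8, all at the transition state. As for the position of the saddle point on the path, the transition state is central in both members. Where does the step end? The reaction energy in electronic energy between the separate, relaxed molecules of the two sides at ωB97M-V/def2-TZVP//B3LYP-D3(BJ)/def2-SVP in the gas phase for the fluoro member, -0.3 kcal/mol, and that for the nitro member, 0.6 kcal/mol, are about the same.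

Charge remains. C5 is bonded to C9, and the comparison of charges begins at that carbon. The charge on C9 at the transition state of the fluoro member, -0.30 e, is more negative than that at the transition state of the nitro member, -0.22 e. C3 is the carbon that receives Si8: the charge on C3 at the transition state of the fluoro member, -0.25 e, is more negative than that at the transition state of the nitro member, -0.22 e. Does the charge on C9 at the transition state go along with the barrier in this pair? In this pair the lower barrier in electronic energy above the reactant at its lowest located minimum at ωB97M-V/def2-TZVP//B3LYP-D3(BJ)/def2-SVP in the gas phase goes with the less negative charge on C9 at the transition state.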